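In `C[C:6]1(C)[CH:9]=[CH:4][CH:3]=[C:5](c2ccc(F)cc2)[S:7]1`, C6 carries two methyl groups and C5 carries a para-fluorophenyl group, and S7 stands between these two carbons. This molecule is a six-membered ring with one sulfur atom and two carbon-carbon double bonds. The product side is also one molecule, `C[C:6](C)=[CH:9]/[CH:4]=[CH:3]\[C:5](c1ccc(F)cc1)=[S:7]`, an open chain.

As drawn, from left to right, this step is a six-electron ring opening of a 2H-thiopyran, in which the bond from sulfur to the saturated ring carbon breaks, to an open-chain thiocarbonyl compound with a cis middle double bond.

Which bond is gone on the product side? S7-C6 breaks, and the ring is lost with it.

Which bonds are new between atoms that stood apart? None: every bonded pair of heavy atoms in the open chain is already bonded in the ring.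

Where do the double bonds stand on the product side? S7-C5 rises to a double bond, C6-C9 rises to a double bond and C4-C3 rises to a double bond. C9-C4 drops to a single bond, and C3-C5 drops to a single bond. The ring holds two double bonds as drawn, and the chain holds three.

What becomes of the two atoms of the broken bond? S7, with two single bonds in the ring, ends as the terminal atom of the chain, with one double bond to carbon. C6, a saturated carbon with four single bonds in the ring, ends as the doubly bonded carbon at the opposite terminus, with its pair of methyl groups. Between these two termini, double and single bonds alternate along the whole chain from C6 to S7.

Throughout this class one molecule becomes another; the level is B3LYP-D3(BJ)/def2-SVP in the gas phase, for geometries and harmonic frequencies too; a reaction energy here is the product side's energy less the reactant side's, taken between the reactant and the product, each at its lowest located minimum; each species counts as an ideal gas at 1 atm, 298.15 K.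

This step's reaction energy: 13.3 kcal/mol in electronic energy, 9.9 kcal/mol in free energy; the correction is -3.4 kcal/mol.

Over all 14,077 computed steps in which one molecule becomes another, whatever their class, none larger than 26 non-hydrogen atoms, the median of the corrections is 0.0 kcal/mol and four in five fall between -1.7 kcal/mol and +2.8 kcal/mol; so a step of no known class is estimated by its electronic reaction energy unchanged, with 2.8 kcal/mol as the margin.

For the 290 steps counted in this class alone the correction has a median of -2.8 kcal/mol and spans -3.5 kcal/mol to -2.0 kcal/mol in four cases of five; the step told here stands inside that range.

For a further step of the class: take 2.8 kcal/mol off its electronic reaction energy to obtain the one in free energy; margin 0.8 kcal/mol, as far as that range reaches from the median; the margins told here describe the correction's spread, not the reaction energy's accuracy.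

Worked on this step, the rule by the count of molecules keeps 13.3 kcal/mol; computed: 9.9 kcal/mol; 3.4 kcal/mol apart, outside the count's margin of 2.8 kcal/mol.

With the class known, 13.3 kcal/mol less 2.8 kcal/mol comes to 10.5 kcal/mol, which leaves 0.6 kcal/mol to the computed 9.9 kcal/mol, inside the class's margin of 0.8 kcal/mol; the nearer estimate is the class's.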